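Note to self: start with what sits on the reacting atoms, reading them off `COC(=O)[N-:2]/[N+:4](C)=[N:3]/C.C1C[CH:8]=[CH:7]O1>>COC(=O)[N:2]1[N:4](C)[N:3](C)[C@H:7]2OCC[C@@H:8]12`.

As drawn, from left to right, this step is a 1,3-dipolar cycloaddition of an azimine to an alkene.

The three-nitrogen partner is `C/[N:3]=[N+:4](\C)[N-:2]C(=O)OC`. At one end of the chain, N2 carries the formal negative charge and a methoxycarbonyl group; it has no hydrogen. N4, the middle nitrogen, carries the formal positive charge and a methyl group. N3, at the other end, carries a methyl group and is joined to N4 by the double bond. The two ends of the chain are different as drawn: a methyl on one, a carbonyl-bearing group on the other.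

The alkene is `[CH:8]1=[CH:7]OCC1`, a five-membered ring of one oxygen and four carbons. Its one double bond is C7-C8. C7 carries one hydrogen and is bonded directly to the ring oxygen. C8 carries one hydrogen and is bonded to a ring methylene, which is linked through a second methylene to the oxygen.

Two bonds form. N3-C7 joins the methyl-bearing end of the chain to the carbon on oxygen, and N2-C8 joins the end with the methoxycarbonyl group to the other alkene carbon. N3-N4 drops to a single bond, and C7-C8 drops to a single bond. The formal charges on N2 and N4 are gone in the product.

New in the product is a five-membered ring of N2, N4, N3, C7 and C8, fused to the oxygen ring at C7 and C8. C7 now bears N3, the ring oxygen and one hydrogen; C8 bears N2, the ring methylene and one hydrogen.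

Barriers from the separated molecules, in electronic energy, in the gas phase, on geometries optimised at B3LYP-D3(BJ)/def2-SVP. This step's numbers are for its endo transition state.

4.0 kcal/mol at B3LYP-D3(BJ)/def2-SVP, 13.4 kcal/mol at ωB97M-V/def2-TZVP: this step's barrier moves by +9.4 kcal/mol between the two.

In its class, 154 steps computed alike, the same change comes to +7.6 kcal/mol in the median and to between +5.4 kcal/mol and +9.5 kcal/mol in eight of ten: this step lies inside that span.

Add the class's median to a barrier at B3LYP-D3(BJ)/def2-SVP: in eight of ten or more of these steps the sum lay within 2.2 kcal/mol of the barrier at ωB97M-V/def2-TZVP; on a next step of the class allow for as much.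

For this step the sum is 11.6 kcal/mol and the barrier at ωB97M-V/def2-TZVP 13.4 kcal/mol: 1.8 kcal/mol apart, within the allowance.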